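Of the two bonds that change at silicon in this step, which one has travelled further by the time we reach the saddle point?

Let us put the step on the board: `C[SiH2:5][CH2:4]/[CH:6]=[CH:8]/c1cccnc1>>C[SiH2:5][C@@H:8](c1cccnc1)[CH:6]=[CH2:4]`.

As drawn, from left to right, this step is a 1,3-silyl shift of an allylsilane.

We start by reading the drawing. In the reactant, Si5 carries a methyl group and two hydrogens and is bonded to the methylene carbon C4. C4 is joined to C6, C6 is double-bonded to C8, and C8 holds a pyridine ring and one hydrogen. In the product, Si5 sits on C8, which keeps the ring, and C4 has become the terminal carbon of a vinyl group. So Si5-C8 forms and Si5-C4 breaks. C4-C6 rises to a double bond and C6-C8 drops to a single bond.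

That leaves us with some open questions. Does Si5 let go of C4 before it takes hold of C8, or do the two changes run as one motion? Where between the two ends does the saddle point lie? And how does charge shift among the atoms involved?

We begin with the geometry. The optimised saddle point has lengths of 2.36 Å for Si5-C8 and 2.47 Å for Si5-C4 at the transition state. For comparison, the two ends of the path have an Si5-C4 distance of 1.91 Å at the reactant end of the path and an Si5-C8 distance of 1.92 Å at the product end of the path.

To talk about progress we need our terms: the bond orders are of Wiberg's kind, in the IAO basis and the charges are IAO charges, at B3LYP-D3(BJ)/def2-SVP. How far has each bond come? Si5-C8 has made 24% of its change in bond order at the transition state, and Si5-C4 has made 81% of its change in bond order. Along the path Si5-C8 lags behind Si5-C4. Along the path the bonds change in one stage. Taking the two bonds as a pair, the two forming and breaking bonds have made 53% of their change in bond order on average at the transition state, and this is a central transition state.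

Now for the charges, atom by atom. The migrating silicon has a charge of 0.80 e on Si5 at the reactant end of the path and a charge of 0.90 e on Si5 at the transition state. The carbon it is heading for has a charge of -0.16 e on C8 at the reactant end of the path and a charge of -0.28 e on C8 at the transition state. The carbon it is leaving has a charge of -0.51 e on C4 at the reactant end of the path and a charge of -0.41 e on C4 at the transition state.

Next we ask how high the pass is, and for that we fix our convention: the level is ωB97X-D/def2-TZVP//B3LYP-D3(BJ)/def2-SVP in the gas phase, the energies are given in electronic energy and a barrier is counted from the reactant at its lowest located minimum, unless something else is named. The calculation gives a barrier of 49.2 kcal/mol in electronic energy above the reactant at its lowest located minimum at ωB97X-D/def2-TZVP//B3LYP-D3(BJ)/def2-SVP in the gas phase.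

And where does the step end? On the far side of the pass we arrive at a reaction energy of 5.1 kcal/mol in electronic energy between the reactant and the product, each at its lowest located minimum at ωB97X-D/def2-TZVP//B3LYP-D3(BJ)/def2-SVP in the gas phase.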